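I look at the drawing: `[Pd+:2]<-1<-2(<-[CH:1](=[CH2:4]2)C#N)([c:5]2cc(cc(c2)Nc2cc(nc(N)n2)C)-c2c(Cl)cccc2)<-[P:6](CCC[P:3]1(C)C)(C)C>>[Pd+:2]<-1<-23(<-[P:6](CCC[P:3]1(C)C)(C)C)<-[c:5]1(cc(Nc4nc(N)nc(c4)C)cc([cH]12)-c1c(cccc1)Cl)[CH2:4][C@H:1]3C#N`. I begin at the chlorophenyl ring. It hangs on the central benzene ring. That ring also carries an amino link to a pyrimidine, and the pyrimidine bears an amino group and a methyl group. From there I reach C5, the ring carbon bonded to Pd2. Both geometries and energies come from OrbMol v2, a neural network potential. Pd2 is the metal, and I list what it holds. At the start Pd2 bears bis(dimethylphosphino)propane. P3 and P6 form a six-membered ring with Pd2 through a carbon chain. The alkene C1-C4 sits on Pd2 too, with the nitrile on C1 and a bare methylene at C4. The alkene starts near the plane of the other ligands, so no turn from an upright form is in the barrier. On Pd2, C5 lies opposite P6 at the start and C1 opposite P3 at the end, and no rearranged form was computed. The system is a cation with one charge, taken without a counterion. What happens here? The step is the shift of an aryl carbon from cationic palladium to a bound alkene. In the drawing C5-C4 forms while Pd2-C4 breaks, Pd2-C5 loosens, C1-C4 drops to a single bond and Pd2-C1 becomes a sigma bond. At the end the ring that moved is held side-on by Pd2, through C5 and a neighbouring carbon, drawn as two arrows.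

The forecaster had the structures, the type of step, the method and a remark on the start, but no number. The forecaster took the alkene to sit cis to the aryl, with no rearrangement needed and only a cheap rotation into line with Pd2-C5. It expected the aryl to go to the unsubstituted end, C4, leaving the metal on C1 with its nitrile, the sense that kept the crowded carbon away from the new bond. A cationic metal and a small, strongly donating diphosphine argued for an easy shift, and P6 opposite the aryl was thought to loosen Pd2-C5. Against that, it reasoned that the electron-poor alkene held on well through back-donation and had to give up part of that hold, which kept the barrier in the middle range. It judged the amino-pyrimidine and chloroaryl groups too remote to count for much. It reasoned that trading a pi bond for a sigma bond, with the arene still touching the metal at the vacant site, promised a strongly downhill step for a bare cation. At the transition state the ipso carbon was pictured as bridging in a three-centre arrangement, with the new bond well formed and Pd2-C5 stretched only a little.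

How far does the new bond get? At the saddle point C5-C4 is 2.09 Å; it is 2.67 Å before the step and 1.52 Å after the step. The guess for C5-C4 at the transition state, 2.00 Å, came out 0.09 Å too short. I look at the metal next. Before the step Pd2-C5 is 2.05 Å, at the transition state 2.13 Å. For Pd2-C5 in the transition state the guess, 2.13 Å, equals what was computed. Pd2-C4 runs from 2.38 Å through 2.29 Å at the transition state to 2.81 Å. The alkene carbons go with it. At the transition state C1-C4 measures 1.42 Å; it is 1.36 Å before the step and 1.54 Å after the step. Pd2-C1 goes from 2.14 Å at the saddle to 2.09 Å after the step. Then the phosphorus atoms. Before the step Pd2-P6 is 2.38 Å, at the saddle point 2.30 Å, after the step 2.24 Å. Pd2-P3 passes from 2.28 Å through 2.32 Å in the transition structure to 2.39 Å.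

OrbMol v2 imitates ωB97M-V/def2-TZVPD, and a small network trained at this level on like steps corrected the electronic energies. How tall is the barrier? The zero is the starting form, with gas-phase electronic energy. I find a saddle point 7.6 kcal/mol above the start. One initial conformer stands behind the barrier. For the barrier the forecast stood at 15.0 kcal/mol, 7.4 kcal/mol too high. The second minimum sits 27.5 kcal/mol below the first. That leaves 35.1 kcal/mol for the reverse step. For end minus start the guess stood at -18.0 kcal/mol, 9.5 kcal/mol too high.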